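Seeing a four-carbon diene and an aldehyde side by side, the forecaster thought at once of a ring closure in which the carbonyl group plays the two-atom component. The drawn structures leave little room for anything else. The diene `[CH2:7]=[CH:3]/[CH:4]=[CH:1]/Br` carries bromine on C1 and ends in a methylene group at C7. The aldehyde `[O:6]=[CH:2]C1CC1` carries a cyclopropyl ring on C2, which is double-bonded to O6. In the product `Br[C@@H:1]1[CH:4]=[CH:3][CH2:7][O:6][C@H:2]1C1CC1`, C1-C2 is a new bond and C7-O6 is a new bond, so a six-membered ring with one oxygen has closed. The bromine and the cyclopropyl group stand on neighbouring ring carbons. For the naming used below, partner A is `[CH2:7]=[CH:3]/[CH:4]=[CH:1]/Br`, which bears C1, C3, C4 and C7, and partner B is `[O:6]=[CH:2]C1CC1`, which bears C2 and O6.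

On the height of the barrier, the forecaster reasoned that an aldehyde with neither an acid catalyst nor a strongly withdrawing group on its carbonyl carbon should react reluctantly with a simple diene. It thought the cyclopropyl group would, if anything, make the carbonyl carbon a weaker electrophile. The bromine was expected to give electron density through its lone pairs, and it was expected to pull some away through the sigma bond. From this the forecaster concluded that the barrier should exceed that of an all-carbon cycloaddition with an activated alkene.

On the geometry, the forecaster argued from polarity. It pictured C2 as the electrophilic site and C1 as the diene end that should be the stronger nucleophile (probably a mistake, as that end is more likely the methylene carbon C7), so C1-C2 was expected to be the tighter of the two contacts. The contact of C7 with O6 was expected to remain clearly longer, since the forecaster thought the oxygen would be the weaker electrophile and would carry the growing negative charge. As to where on the path the saddle point lies, the forecaster reasoned that trading two pi bonds for two sigma bonds should give a reaction somewhere between thermoneutral and energy-releasing. On that reasoning it expected a saddle point in the middle of the path.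

The calculation locates an exo transition state in which the reacting atoms form a ring of six atoms. The contact between the brominated carbon and the carbonyl carbon is taken up before the other, and the optimised saddle point has a C1-C2 distance of 2.11 Å at the transition state. The forecast of 2.05 Å for C1-C2 was 0.06 Å too short, which counts as a hit. The second contact, between the methylene end and the oxygen, appears with a C7-O6 distance of 1.95 Å. For this distance, the forecast of 2.45 Å for C7-O6 was 0.50 Å too long. For reference, the finished ring shows a C1-C2 distance of 1.54 Å at the product end of the path and a C7-O6 distance of 1.41 Å.

Distances to carbon and to oxygen are different scales, and bond orders offer a common one. A word on definitions is needed here: by bond order is meant the Wiberg bond order in the IAO basis, by charge the IAO charge, at B3LYP-D3(BJ)/def2-SVP. In these terms the bond order of C1-C2 at the transition state, 0.43, and that of C7-O6, 0.41, are about the same. The four bonds that change their order within the two partners can be read in the same setting: the saddle point has C4-C3 with a bond order of 1.44 at the transition state, C1-C4 with a bond order of 1.40 and C3-C7 with a bond order of 1.42, and the carbonyl bond appears as C2-O6 with a bond order of 1.42. The calculation condenses this into a synchronicity of 0.97 at the transition state, and along the path the bonds change in one stage.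

The energies require their convention to be fixed: what follows is electronic energy at ωB97M-V/def2-TZVP on geometries from B3LYP-D3(BJ)/def2-SVP in the gas phase wherever nothing else is named, with each barrier counted from the separated molecules. The two sides of the reaction are separated by a -26.3 kcal/mol reaction energy in electronic energy between the separate, relaxed molecules of the two sides at ωB97M-V/def2-TZVP//B3LYP-D3(BJ)/def2-SVP in the gas phase. The climb to the exo saddle point is a barrier in electronic energy above the separated molecules at ωB97M-V/def2-TZVP//B3LYP-D3(BJ)/def2-SVP in the gas phase that comes to 27.9 kcal/mol. On this quantity, the blind forecast of 30.0 kcal/mol for the barrier in electronic energy above the separated molecules at ωB97M-V/def2-TZVP//B3LYP-D3(BJ)/def2-SVP in the gas phase was 2.1 kcal/mol too high.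

What remains is the place of the saddle point along the path. Counted bond by bond, C1-C2 has made 44% of its change in bond order at the transition state, and C7-O6 has made 41% of its change in bond order. The blind forecast that the transition state would be central holds: the transition state is central.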